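The forecaster could see the two reactants `C=[CH:6][N:2]1CC1(C)C` and `O[CH:5]=[CH2:3]`, the product `C=[CH:6][CH:5](O)[CH2:3][N:2]1CC1(C)C`, the list of bonds that change, the level and the medium. It could see no number of the calculation. The drawn structures say this. In the reactants N2 belongs to a three-membered ring that carries two methyl groups, and it bears a vinyl group through C6. The other reactant is a double bond between C3 and C5, with a hydroxyl group on C5. In the product C3-N2 is a new bond, C5-C6 is a new bond, and N2-C6 is lost, while C5-C3 drops to a single bond. The four reacting atoms C6, N2, C3 and C5 make up a ring of four atoms at the saddle point.

The forecaster reasoned that an exchange of this kind in a four-membered array would be disfavoured by its orbitals and by its tight angles. It thought that the substituents would offer no relief, since neither new bond would pair a clear giver of electrons with a clear taker. The barrier was therefore expected to stand among those of reactions that go only with difficulty. For the geometry, the forecaster argued that the bond to nitrogen should be the tighter of the two new contacts, and that the carbon-carbon contact should stay wider. The forecaster judged that the gain of a carbon-carbon bond would make the product the more stable side, but it concluded that the transition state would be central.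

Now the saddle point as the calculation has it. Its four-membered ring shows lengths of 2.07 Å for C5-C6 and 1.79 Å for C3-N2 and 1.51 Å for N2-C6 at the transition state. How far each bond has changed needs a definition: bond orders are Wiberg bond orders in the IAO basis and charges are IAO charges, at B3LYP-D3(BJ)/def2-SVP on the data set's geometries. The calculation gives a C5-C6 bond order of 0.41 at the transition state and a C3-N2 bond order of 0.57. For the other two bonds of the ring it gives an N2-C6 bond order of 0.92 and a C5-C3 bond order of 1.22. Expressed as shares of the whole change: C5-C6 has made 41% of its change in bond order, and C3-N2 has made 57% of its change in bond order. For the breaking bond, N2-C6 has made 19% of its change in bond order. Set against each of the new bonds: at the transition state, N2-C6 is less advanced than C5-C6, and at the transition state, C3-N2 is further along than N2-C6. Over the three bonds, on average the three forming and breaking bonds stand at 39% of their change in bond order at the transition state, and the calculation gives a synchronicity of 0.74 at the transition state.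

The next question is how high this saddle point stands. For the energies, the level is B3LYP-D3/TZVP in the gas phase and the energies are given in electronic energy, unless something else is named; a barrier is counted from the separate reactants, each as the data set optimised it on its own. The RGD1 data set gives the energies, at B3LYP-D3/TZVP; ours, on the set's geometries, are the bond orders and charges, at B3LYP-D3(BJ)/def2-SVP; the set assigned the saddle point to this reaction with a trained classifier, and it reports no path followed from it at a DFT level. The calculation gives a 56.1 kcal/mol barrier in electronic energy at B3LYP-D3/TZVP in the gas phase (above the separate reactants, each as the data set optimised it on its own). Between the two sides it gives a -14.9 kcal/mol reaction energy in electronic energy at B3LYP-D3/TZVP in the gas phase (between the molecules of the two sides, each as the data set optimised it on its own). For the way back the calculation gives a reverse barrier of 71.0 kcal/mol in electronic energy at B3LYP-D3/TZVP in the gas phase (above the product as the data set optimised it on its own).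

The verdicts come item by item. On the barrier: the blind forecast of 52.0 kcal/mol for the barrier in electronic energy at B3LYP-D3/TZVP in the gas phase (above the separate reactants, each as the data set optimised it on its own) came out 4.1 kcal/mol too low. On the carbon-carbon contact: the blind forecast of 2.20 Å for C5-C6 at the transition state came out 0.13 Å too long, which counts as a hit. On the contact to nitrogen: the forecast of 2.05 Å for C3-N2 came out 0.26 Å too long. On the position of the saddle point between the two sides: the blind forecast that the transition state would be central does not hold: this is an early transition state.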